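`CCC[S:2][O:5][CH2:7][C:8]#[CH:4]`

The question: which bonds change between the labelled atoms of this step, and what is its barrier? As drawn, a propyl group sits on S2, O5 sits next to S2, and a propargylic chain runs from O5 through C7 and C8 to C4: `CCC[S:2][O:5][CH2:7][C:8]#[CH:4]>>CCC[S@:2]([CH:4]=[C:8]=[CH2:7])=[O:5]`. As drawn, from left to right, this step is a [2,3]-sigmatropic rearrangement of a propargylic sulfenate to an allenyl sulfoxide.

In the reactant, S2 has two neighbours, O5 and a carbon of the propyl chain, each joined to it by a single bond. O5 links S2 to C7, a methylene carbon with two hydrogens. C7 is joined to C8, which bears no hydrogen, and C8 carries the triple bond to C4, the alkyne end, which bears one hydrogen. Neither drawn molecule holds a ring. The propyl group carries no label and stays unchanged across the step.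

Five atoms react: S2, O5, C7, C8 and C4. C7-O5 breaks, and O5 stays on S2. A new bond, C4-S2, forms, joining sulfur to the carbon two bonds along from C7. At the saddle point these reacting atoms form a ring of five atoms.

In the product, S2 bears three neighbours: the propyl chain, C4 and O5, and O5-S2 rises to a double bond. C8-C7 rises to a double bond as well. C4-C8, a triple bond in the reactant, stands as a double bond in the product, which leaves C8 between two double bonds. S2 is drawn with a defined configuration.

Counted from the reactant at its lowest located minimum: electronic energies, gas phase, geometries from B3LYP-D3(BJ)/def2-SVP throughout. Between B3LYP-D3(BJ)/def2-SVP and B3LYP-D3(BJ)/def2-TZVP this step's barrier moves by -5.5 kcal/mol: from 21.8 kcal/mol to 16.3 kcal/mol. For that change the class's median is -5.2 kcal/mol over 65 steps computed alike; eight of ten lie between -6.0 kcal/mol and -4.3 kcal/mol; this step lies inside that span. Add the class's median to a barrier at B3LYP-D3(BJ)/def2-SVP: in eight of ten or more of these steps the sum lay within 0.9 kcal/mol of the barrier at B3LYP-D3(BJ)/def2-TZVP; on a next step of the class allow for as much. This step's own sum, 16.6 kcal/mol, misses its barrier at B3LYP-D3(BJ)/def2-TZVP by 0.3 kcal/mol: within the allowance; taken as it is, the barrier at B3LYP-D3(BJ)/def2-SVP misses that at B3LYP-D3(BJ)/def2-TZVP by 5.5 kcal/mol; this step is itself among the 65 steps counted.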